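Here is the forecaster's first thought on seeing these two structures: this should be a cycloaddition of a three-nitrogen dipole onto a carbon-carbon double bond. Before you follow that thought, get the atoms straight. Partner A is `C/[N:7]=[N+:9](\C)[N-:4]C(C)=O`, which bears N4, N7 and N9, and partner B is `[CH2:2]=[CH:1]OC`, which bears C1 and C2. In partner A the chain runs N4, N9, N7. N4 carries the acetyl group and the formal negative charge, N9 carries a methyl group and the formal positive charge, and N7 carries the other methyl group. In partner B, C1 carries the methoxy group and C2 is the methylene end. What must happen? N7-C2 forms, N4-C1 forms, and a ring of five atoms closes in the product: C1, N4, N9, N7 and C2. The path we follow is the exo one.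

What did the forecaster make of this? It reasoned that the acyl group would leave N4 the less nucleophilic end of the dipole. It reasoned that N7 would be the natural acceptor and that the methoxy group would make C2 electron rich. The forecaster expected a strongly polarized interaction from this pairing. It also expected N7-C2 to be well advanced at the transition state with N4-C1 lagging. And the barrier? The forecaster thought partner A should be a reactive dipole. It argued that the acyl group should stabilize that reactant by delocalizing the charge, and it argued that partner B would have to give up the conjugation of its oxygen lone pair. From these opposing thoughts it inferred a barrier above the complex of the two partners. The forecaster concluded that the transition state should be central because one bond should be well formed and the other loose.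

Now turn to the calculation. The path has a single stage, and its saddle point carries a single imaginary frequency of 356i cm-1. What does the climb cost the partners? Energies are given in electronic energy at ωB97M-V/def2-TZVP//B3LYP-D3(BJ)/def2-SVP in the gas phase, unless something else is named, and a barrier is counted from the complex of the two partners. The 10.9 kcal/mol of electronic energy to distort partner A, the 10.0 kcal/mol of electronic energy to distort partner B and the electronic interaction energy of -15.9 kcal/mol between them add up to the barrier of 5.0 kcal/mol in electronic energy above the separated molecules at B3LYP-D3(BJ)/def2-SVP in the gas phase. Next comes the height of the step itself, where the calculation has a barrier of 18.6 kcal/mol in electronic energy above the complex of the two partners at ωB97M-V/def2-TZVP//B3LYP-D3(BJ)/def2-SVP in the gas phase. The blind forecast of 17.0 kcal/mol for the barrier in electronic energy above the complex of the two partners at ωB97M-V/def2-TZVP//B3LYP-D3(BJ)/def2-SVP in the gas phase lies 1.6 kcal/mol under the calculated value and counts as a hit. Past the saddle point, the path ends with a -34.7 kcal/mol reaction energy in electronic energy between the minima at the two ends of the path at ωB97M-V/def2-TZVP//B3LYP-D3(BJ)/def2-SVP in the gas phase.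

Which pair of frontier orbitals stands closer? The gap from the HOMO of partner A to the LUMO of partner B at B3LYP-D3(BJ)/def2-SVP, 7.3 eV, is larger than the gap from the HOMO of partner B to the LUMO of partner A at B3LYP-D3(BJ)/def2-SVP, 4.2 eV.

Now look at the two forming bonds, one at a time. The optimised structure has N7-C2 measuring 2.06 Å at the transition state. The forecast of 2.05 Å for N7-C2 is 0.01 Å shorter than the calculated value and counts as a hit. The same structure has N4-C1 measuring 2.19 Å. The forecast of 2.45 Å for N4-C1 is 0.26 Å longer than the calculated value. For comparison, the path ends with N7-C2 measuring 1.45 Å at the product end of the path and N4-C1 measuring 1.47 Å.

How far have the bonds come? You need one convention for that: the bond orders are of Wiberg's kind, in the IAO basis and the charges are IAO charges, at B3LYP-D3(BJ)/def2-SVP. Back at the transition state, the calculation has a bond order of 0.43 for N7-C2 at the transition state and a bond order of 0.30 for N4-C1. The three bonds already present in the partners show a bond order of 1.32 for N7-N9, a bond order of 1.17 for N9-N4 and a bond order of 1.41 for C2-C1. And the charge? Partner A has taken up 0.14 e of charge at the transition state, and partner B has given up 0.14 e of charge at the transition state. Put the bonds on a common scale now. N7-C2 has made 43% of its change in bond order at the transition state, and N4-C1 has made 32% of its change in bond order. The calculation assigns a synchronicity of 0.85 at the transition state. On average the two forming bonds stand at 37% of their change in bond order at the transition state. The blind forecast that the transition state would be central does not hold: this is an early transition state.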